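`[c:5]1(c(C(=O)NC[C@H]2N(CC)CCC2)c(c(F)cc1Br)OC)[O-:1].CNC(=O)[CH2:7][Cl:6]`

We have two bonds on the board, O1-C7 and C7-Cl6, and this reaction to go with them: `[c:5]1(c(C(=O)NC[C@H]2N(CC)CCC2)c(c(F)cc1Br)OC)[O-:1].CNC(=O)[CH2:7][Cl:6]>>O=C(NC[C@@H]1CCCN1CC)c1c(c(F)cc([c:5]1[O:1][CH2:7]C(=O)NC)Br)OC.[Cl-:6]`. O1-C7 forms and C7-Cl6 breaks. In kind, the step is a displacement of halide from an alkyl halide by an aryloxide.

Let us read what surrounds the reacting atoms. O1 carries the formal negative charge of the substrate and is bonded to the ring carbon C5. The two ring neighbours of C5 bear the bromine and the amide side chain. That side chain carries a five-membered ring with one nitrogen in it. Further round the benzene ring stand a methoxy group and a fluorine. In the chloroacetamide, C7 is a methylene carbon, and besides its two hydrogens it holds Cl6 and the carbonyl carbon of the amide group.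

The drawing leaves several things open, and we write them up as questions. How long are O1-C7 and C7-Cl6 at the saddle point? How much of each bond is present there? Which partner gives electrons? How high is the climb, and where does the step come out?

Take the lengths. On the left of the arrow, the chloroacetamide has C7-Cl6 at 1.80 Å at the reactant end of the path. For the two reacting bonds side by side, we find 1.96 Å for O1-C7 and 2.30 Å for C7-Cl6 at the saddle. Across the arrow, the calculation returns O1-C7 of length 1.43 Å at the end of the path.

Now the bonding itself, where Wiberg bond orders and charges are those of GFN2-xTB. The computed structure has O1-C7 with a bond order of 0.36 at the saddle point and C7-Cl6 with a bond order of 0.44. And what of C5-O1, a single line on both sides of the drawing? Here we find C5-O1 with a bond order of 1.28.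

Which partner gives electrons? The substrate has given up charge at the transition state, and the chloroacetamide has taken up charge at the transition state.

That brings us to the energies. A neural network potential named OrbMol v2 provided coordinates and energies. For the numbers here, values are gas-phase free energy (298 K, 1 atm, low modes after Grimme), measured from the separate molecules, unless said otherwise. The calculation puts before this step a 19.8 kcal/mol barrier. For the step as a whole, we have a reaction energy of 16.6 kcal/mol, between the separate, relaxed molecules of both sides. The path was traced from a single starting conformer. The potential imitates ωB97M-V with def2-TZVPD. The uphill reaction energy belongs to the gas phase, where nothing solvates the small halide ion; in a polar solvent such an alkylation as a rule runs downhill.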